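`C=[C:9]([OH:3])/[C:2](C)=[CH:1]\C`

Look at the groups on the reacting atoms, everyone: a hydroxyl group and a methylene end share C9, and next to it C2 bears a methyl group and a double bond to C1, which carries a methyl group and one hydrogen. Here is the step as drawn: `C=[C:9]([OH:3])/[C:2](C)=[CH:1]\C>>C=[C:9]=[C:2](C)[C@@H:1](C)[OH:3]`. The bonds that change in this step: a carbon-oxygen bond forms, a carbon-oxygen bond breaks, a carbon-carbon single bond becomes a double bond and a carbon-carbon double bond becomes a single bond; the members of its class, steps that start from one molecule, drawn from two public data sets and recomputed here, share this pattern. The sorting looks at the changing bonds and at which of them share an atom, at nothing beyond in the molecule; the members hold up to 10 non-hydrogen atoms.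

What kind of molecule stands on the left? It is a conjugated diene and an enol at once: its two carbon-carbon double bonds are joined by the single bond C9-C2, and the oxygen O3 sits on C9, a carbon of one of those double bonds. Which atom receives O3? It is C1, two bonds along from C9, at the other end of the C2-C1 double bond. C9-O3 breaks and C1-O3 forms, with no second molecule involved. What happens to the carbons between? C2-C1 drops to a single bond and C9-C2 rises to a double bond. At the saddle point C1, C2, C9 and O3 form a ring of four atoms. And what stands on the right? It is an allene and a secondary alcohol in one molecule: C9 now bears two double bonds and no oxygen, and C1 now bears the hydroxyl group and is a stereocentre, drawn with one configuration.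

Geometries from B3LYP-D3(BJ)/def2-SVP; on them electronic energies in the gas phase, barriers from the minimum at the reactant end of the path. From M06-2X/def2-TZVP to ωB97M-V/def2-TZVP this step's barrier goes from 81.1 kcal/mol to 78.0 kcal/mol: by -3.1 kcal/mol. Of its class 302 steps are computed alike: for them that move has a median of -3.6 kcal/mol, and eight of ten lie between -4.7 kcal/mol and -2.9 kcal/mol: this step lies inside that span. Add the class's median to a barrier at M06-2X/def2-TZVP: in eight of ten or more of these steps the sum lay within 1.1 kcal/mol of the barrier at ωB97M-V/def2-TZVP; on a next step of the class allow for as much. With nothing added this step's barriers at M06-2X/def2-TZVP and at ωB97M-V/def2-TZVP lie 3.1 kcal/mol apart; with the median added the sum reads 77.5 kcal/mol and misses by 0.5 kcal/mol: within the allowance. This step is one of the 302 steps counted.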